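Here is the step as drawn; look at what sits on the reacting atoms: `N#CC[N:6]=[N+:4]=[N-:7].FC(F)(F)c1cccc(C[C:2]#[CH:1])c1>>N#CC[n:6]1[n:4][n:7][c:2](Cc2cccc(C(F)(F)F)c2)[cH:1]1`. On the left, N6 carries a methylene group, and that methylene carries the cyano group. N4 stands between N6 and N7; it bears the formal positive charge, and N7 bears the formal negative one. In the other molecule, C1 carries a hydrogen and is joined by a triple bond to C2. C2 carries a methylene group leading to a benzene ring, and that ring has a trifluoromethyl group in the meta position. Now, which bonds must form? Two: N6-C1 and N7-C2. And what do you get on the right? A ring of five atoms. Read it round and you meet N6, N4, N7, C2 and C1, with the cyano-bearing methylene still on N6 and the other methylene still on C2.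

As drawn, from left to right, this step is a 1,3-dipolar cycloaddition of an azide to an alkyne.

Where does the calculation come in? The saddle point and the minima on both sides were optimised at B3LYP-D3(BJ)/def2-SVP, in the gas phase, and every other level you meet today is a single point on those geometries. Two questions stand open. How high is the barrier for this step? And how far does that number differ from one level to the next?

For the numbers ahead, unless the sentence names something else, read every energy as electronic energy at B3LYP-D3(BJ)/def2-SVP in the gas phase and every barrier as measured from the separated molecules. You begin with a barrier that comes to 13.5 kcal/mol in electronic energy above the separated molecules at B3LYP-D3(BJ)/def2-SVP in the gas phase. The step as a whole carries a reaction energy of -75.2 kcal/mol in electronic energy between the separate, relaxed molecules of the two sides at B3LYP-D3(BJ)/def2-SVP in the gas phase. What part does the dispersion term play at this saddle point? At B3LYP-D3(BJ)/def2-SVP, in electronic energy, the D3(BJ) dispersion term lowers the barrier, counted from the separated molecules, by 5.2 kcal/mol.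

Now take the same basis set with no dispersion term. The calculation gives a barrier that comes to 18.7 kcal/mol in electronic energy above the separated molecules at B3LYP/def2-SVP//B3LYP-D3(BJ)/def2-SVP in the gas phase. For the step as a whole, you read a reaction energy of -69.7 kcal/mol in electronic energy between the separate, relaxed molecules of the two sides at B3LYP/def2-SVP//B3LYP-D3(BJ)/def2-SVP in the gas phase.

Next, another basis set. What appears there? You find a barrier that comes to 17.5 kcal/mol in electronic energy above the separated molecules at B3LYP/6-31G(d)//B3LYP-D3(BJ)/def2-SVP in the gas phase. The two sides of the step are separated by a reaction energy of -70.8 kcal/mol in electronic energy between the separate, relaxed molecules of the two sides at B3LYP/6-31G(d)//B3LYP-D3(BJ)/def2-SVP in the gas phase. And the shift? Going from B3LYP-D3(BJ)/def2-SVP to B3LYP/6-31G(d)//B3LYP-D3(BJ)/def2-SVP, in electronic energy in the gas phase, raises the barrier, counted from the separated molecules, by 4.0 kcal/mol.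

Last, another functional and another basis set. How high is the barrier now? The step comes out with a barrier that comes to 19.1 kcal/mol in electronic energy above the separated molecules at ωB97M-V/def2-TZVP//B3LYP-D3(BJ)/def2-SVP in the gas phase. Its two sides stand apart by a reaction energy of -74.4 kcal/mol in electronic energy between the separate, relaxed molecules of the two sides at ωB97M-V/def2-TZVP//B3LYP-D3(BJ)/def2-SVP in the gas phase. One more shift to note: going from B3LYP-D3(BJ)/def2-SVP to ωB97M-V/def2-TZVP//B3LYP-D3(BJ)/def2-SVP, in electronic energy in the gas phase, raises the barrier, counted from the separated molecules, by 5.6 kcal/mol.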